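What the forecaster could see was the pair of drawn structures, the list of bonds that change, and the method by which the step was to be treated; what it could not see was any energy, length or bond order. The structures are quickly described. Two molecules of the same ketene, `CC=C=O`, join to give `C[C@H:3]1[C:7](=O)[C@H:1](C)[C:2]1=O`, a four-membered ring with two ketone groups across from each other and a methyl group on each of the other two ring carbons. Partner A is `CC=C=O`, which bears C3 and C7, and partner B is `CC=C=O`, which bears C1 and C2. The bonds C3-C2 and C7-C1 are new bonds, and each joins a methyl-bearing carbon of one molecule to a carbonyl carbon of the other.

From this the forecaster reasoned that the two new bonds, alike in the product, need not be alike at the transition state. It reasoned that the carbonyl carbon of a ketene should accept electrons and that the methyl-bearing carbon should give them. One such attack was expected to run ahead, and the ring was expected to close only afterwards. The forecaster therefore expected C3-C2 to be the shorter contact at the saddle point and expected C7-C1 to be still long. For the barrier, the forecaster argued that a closure of this kind would get little help from its surroundings in the gas phase, so the climb from the complex should be considerable. With one bond expected to be mostly made and the other hardly begun, the forecaster judged that the overall progress would be intermediate.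

The geometry of the saddle point comes before anything else. The optimised structure has C3-C2 measuring 1.71 Å at the transition state, against C3-C2 measuring 1.54 Å at the product end of the path. On this contact, the blind forecast of 1.80 Å for C3-C2 at the transition state came out 0.09 Å too long, which counts as a hit. The other contact of the ring is found with C7-C1 measuring 2.69 Å, and it too ends with C7-C1 measuring 1.54 Å at the product end of the path. The blind forecast of 2.50 Å for C7-C1 at the transition state came out 0.19 Å too short. The stationary point carries a single imaginary frequency of 252i cm-1.

How much bonding these distances represent is a separate question, and it needs a convention: the bond orders are of Wiberg's kind, in the IAO basis and the charges are IAO charges, at B3LYP-D3(BJ)/def2-SVP. By that count, the bond order of C7-C1 at the transition state, 0.14, is smaller than that of C3-C2, 0.65. The two bonds inside the ketene units are also affected, with a bond order of 1.24 for C3-C7 at the transition state and a bond order of 1.47 for C1-C2. Charge moves between the two molecules as well: partner A has given up 0.39 e of charge at the transition state. On the attacking carbon the calculation places -0.34 e on C3 at the reactant end of the path and -0.22 e on C3 at the transition state; on the carbon it attacks, 0.41 e on C2 at the reactant end of the path and 0.29 e on C2 at the transition state.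

Expressed as progress, C3-C2 has made 70% of its change in bond order, whereas C7-C1 has made 15% of its change in bond order. The unevenness is condensed into a synchronicity of 0.36 at the transition state, and along the path the bonds change in one stage. On average the two forming bonds stand at 42% of their change in bond order at the transition state. As to where the saddle point lies along the path, the blind forecast that the transition state would be central holds: the saddle point is central.

The energies remain, and their convention is stated once: what follows is electronic energy at ωB97X-D/def2-TZVP on geometries from B3LYP-D3(BJ)/def2-SVP in the gas phase wherever nothing else is named, with each barrier counted from the complex of the two partners. The ring closure comes with a reaction energy in electronic energy between the minima at the two ends of the path at ωB97X-D/def2-TZVP//B3LYP-D3(BJ)/def2-SVP in the gas phase that comes to -26.4 kcal/mol. A decomposition is available from the separated molecules: the 10.9 kcal/mol of electronic energy to distort partner A, the 28.8 kcal/mol of electronic energy to distort partner B and the electronic interaction energy of -25.2 kcal/mol between them add up to the barrier of 14.5 kcal/mol in electronic energy above the separated molecules at B3LYP-D3(BJ)/def2-SVP in the gas phase. Counted from the complex, the step has a 21.2 kcal/mol barrier in electronic energy above the complex of the two partners at ωB97X-D/def2-TZVP//B3LYP-D3(BJ)/def2-SVP in the gas phase. Against that figure, the blind forecast of 27.0 kcal/mol for the barrier in electronic energy above the complex of the two partners at ωB97X-D/def2-TZVP//B3LYP-D3(BJ)/def2-SVP in the gas phase came out 5.8 kcal/mol too high.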